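Both reactions join an azide to the same alkyne, `[CH:1]#[C:3]CC(F)(F)F`, whose internal carbon C3 bears a trifluoroethyl group and whose terminal carbon C1 bears hydrogen. The two cases are drawn as `Fc1cccc([N:7]=[N+:9]=[N-:5])c1.FC(F)(F)C[C:3]#[CH:1]>>Fc1cccc(-[n:7]2[n:9][n:5][c:3](CC(F)(F)F)[cH:1]2)c1` and `COC[N:7]=[N+:9]=[N-:5].FC(F)(F)C[C:3]#[CH:1]>>COC[n:7]1[n:9][n:5][c:3](CC(F)(F)F)[cH:1]1`. In `[N-:5]=[N+:9]=[N:7]c1cccc(F)c1`, N7 carries a 3-fluorophenyl ring directly, with the fluorine meta to that attachment. In `COC[N:7]=[N+:9]=[N-:5]`, N7 carries a methoxymethyl group, a methylene bearing the ether oxygen. That group is the one change, and it sits on an atom that gains a bond: N7-C1 forms at N7, N5-C3 forms at the terminal nitrogen N5, and a five-membered ring closes.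

From the structures the forecaster reasoned that the saturated carbon of the methoxymethyl group could not conjugate with the azide. It expected that azide to behave like a plain alkyl azide, with no strong orbital match to the alkyne on either side. The ether oxygen was thought to dampen the nucleophilic end of the dipole slightly. The forecaster argued that conjugation with the ring would lower the azide's empty orbital and spread its filled one over the arene, so both orbital interactions with the alkyne should improve. The meta fluorine was expected to reinforce the lowering of the empty orbital. The forecaster judged that this gain would outweigh the conjugation lost as N7 pyramidalised. The forecaster concluded that the 3-fluorophenyl member would have the lower barrier, and it guessed a size for the gap.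

Here the level is ωB97M-V/def2-TZVP//B3LYP-D3(BJ)/def2-SVP in the gas phase, energies are told in electronic energy and a barrier is measured from the separated molecules, save where something else is named. The blind forecast that the 3-fluorophenyl member would have the lower barrier does not hold: the barrier in electronic energy above the separated molecules at ωB97M-V/def2-TZVP//B3LYP-D3(BJ)/def2-SVP in the gas phase for the 3-fluorophenyl member, 19.4 kcal/mol, is higher than that for the methoxymethyl member, 18.2 kcal/mol. For the size of the gap, the blind forecast of 1.5 kcal/mol for the gap by which the 3-fluorophenyl member would lie below the other, both barriers taken in electronic energy above the separated molecules at ωB97M-V/def2-TZVP//B3LYP-D3(BJ)/def2-SVP in the gas phase, came out 2.7 kcal/mol too large. Stated from one member to the other, the barrier in electronic energy above the separated molecules at ωB97M-V/def2-TZVP//B3LYP-D3(BJ)/def2-SVP in the gas phase of the 3-fluorophenyl member lies 1.2 kcal/mol above that of the methoxymethyl member.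

The transition states come next, and the bond orders are of Wiberg's kind, in the IAO basis and the charges are IAO charges, at B3LYP-D3(BJ)/def2-SVP. The bond to ask about is N7-C1, at the atom that carries the varied group, and then N5-C3 at the other end of the azide. N7-C1 and N5-C3 are about equally far along at the transition state of the methoxymethyl member, and at the transition state of the 3-fluorophenyl member, N5-C3 and N7-C1 are about equally far along. On N7 itself, the charge on N7 at the transition state of the methoxymethyl member, -0.22 e, is more negative than that at the transition state of the 3-fluorophenyl member, -0.17 e. Elsewhere at the saddle point, the two members are about the same in the mean share of their change in bond order that the two forming bonds have made, the charge on N5, the charge on C1, the charge on C3 and the synchronicity, all at the transition state. The transition state is early in both members.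

The step ends at `Fc1cccc(-[n:7]2[cH:1][c:3](CC(F)(F)F)[n:5][n:9]2)c1` and `COC[n:7]1[cH:1][c:3](CC(F)(F)F)[n:5][n:9]1`, each with its five-membered ring closed through N7-C1 and N5-C3. For these two products, the reaction energy in electronic energy between the separate, relaxed molecules of the two sides at ωB97M-V/def2-TZVP//B3LYP-D3(BJ)/def2-SVP in the gas phase for the methoxymethyl member, -76.6 kcal/mol, is lower than that for the 3-fluorophenyl member, -73.3 kcal/mol. For comparison, the barrier in electronic energy above the separated molecules at B3LYP-D3(BJ)/def2-SVP in the gas phase for the methoxymethyl member, 12.7 kcal/mol, and that for the 3-fluorophenyl member, 13.7 kcal/mol, are about the same.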